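The reactant end of the path holds two partners, `[F:5][C:8][F:2]` and `CCOC(=O)C(C)(C)[C:7]#[CH:3]`. As drawn, the two combine in `[F:5][C:8][F:2].CCOC(=O)C(C)(C)[C:7]#[CH:3]>>CCOC(=O)C(C)(C)[C:7]1=[CH:3][C@@:8]1([F:5])[F:2]`. One partner is a single carbon, C8, that carries F5 and F2 and nothing else. The other has a triple bond between C3 and C7. C3 is the terminal carbon and bears one hydrogen. C7 bears a quaternary carbon, which in turn holds two methyl groups and the ethyl ester group. As drawn, from left to right, this step is an addition of a singlet carbene to an alkyne (a cyclopropene forms).

The drawn product contains a three-membered ring. Its corners are C8, C3 and C7. Two bonds form, C8-C3 and C8-C7, both from C8. C3-C7 drops to a double bond. F5 and F2 stay on C8 in the drawing, and the two methyl groups and the ester group stay on their quaternary carbon, attached to C7. None of these groups takes part in a bond that the drawing changes. The drawing fixes which atoms end up bonded; it gives neither an energy nor a place along the path for anything that happens between the two ends. Those have to come from the calculation, and the discussion here stays with this one step.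

Two conventions come in here. By bond order is meant the Wiberg bond order in the IAO basis, by charge the IAO charge. The level is B3LYP-D3(BJ)/def2-SVP in the gas phase and the energies are given in electronic energy, unless something else is named; a barrier is counted from the complex of the two partners. The atoms to watch are C8, C3 and C7. In the calculation, at 3% of the stretch of the path in which the bonds change the electronic energy at B3LYP-D3(BJ)/def2-SVP in the gas phase is 2.5 kcal/mol above the complex of the two partners, with C8-C3 at 2.83 Å (bond order 0.08), C8-C7 at 2.50 Å (0.08).

Both of these distances start at C8. Where does the transition state lie? The transition state comes at 38% of the stretch of the path in which the bonds change. How high is the barrier at that point? The calculation gives a barrier in electronic energy above the complex of the two partners at B3LYP-D3(BJ)/def2-SVP in the gas phase that comes to 7.7 kcal/mol. Beside it stands a barrier in electronic energy above the complex of the two partners at ωB97M-V/def2-TZVP//B3LYP-D3(BJ)/def2-SVP in the gas phase that comes to 13.5 kcal/mol. How far have C8-C3 and C8-C7 come there? The two forming bonds have made 37% of their change in bond order at the transition state, on average: by that measure (under 40% early, over 60% late) it is early; where it lies on the way, in per cent of the stretch, is another measure. The path runs in one stage.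

The distances to read next are those from C8 to C3 and C7. At 38% of the stretch of the path in which the bonds change the electronic energy at B3LYP-D3(BJ)/def2-SVP in the gas phase is 7.7 kcal/mol above the complex of the two partners, with C8-C3 at 2.51 Å (bond order 0.36), C8-C7 at 1.94 Å (0.42). The point at 38% of that stretch is not the path's end: its energy stands 61.4 kcal/mol above the minimum at the product end of the path. Over the step as drawn, the calculation finds a reaction energy of -53.7 kcal/mol in electronic energy between the minima at the two ends of the path at B3LYP-D3(BJ)/def2-SVP in the gas phase.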